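On seeing `C=[C:9]([C:5](C)=O)/[C:4](O)=[CH:6]\O` beside `C=[C:9]=[C:4](O)[CH:6](O)[C:5](C)=O`, the forecaster thought of an acyl migration over three carbons. The drawn structures show what that means in labels: C5 is the carbonyl carbon of the acetyl group, bonded to C9 in the reactant and to C6 in the product. The bond C5-C9 breaks and the bond C5-C6 forms. The bond C4-C9 rises to a double bond, and C4-C6 drops to a single bond. The four reacting atoms, C5, C9, C4 and C6, make up a ring at the transition state.

The forecaster pictured a bridged arrangement, and it reasoned that C5 would stand roughly between its two partners with both partial bonds stretched. The hydroxyl groups on C4 and C6 were expected to push electron density toward C6, which should help the new bond to the carbonyl carbon, but this premise is probably wrong for the hydroxyl on C6, which donates toward C4 instead. The forecaster reasoned that the acetyl group would accept that density, so that the forming bond should be the longer of the two. The forecaster argued that the product would give up conjugation, and it expected this to shift the transition state somewhat toward the product. It reasoned further that the compact four-membered arrangement should keep the two partial bonds alike, so that the transition state would be central. For the barrier, the forecaster judged that donor help would not make such a migration easy, and it guessed accordingly.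

Now the geometry of the saddle point. The calculation gives C5-C6 at 1.75 Å and C5-C9 at 1.73 Å at the transition state. To say what the bond orders mean: the charges are IAO charges and the bond orders are of Wiberg's kind, in the IAO basis, at B3LYP-D3(BJ)/def2-SVP on the data set's geometries. For the two bonds to C5 the calculation gives a bond order of 0.67 for C5-C6 at the transition state and a bond order of 0.65 for C5-C9. Across the carbon backbone it gives a bond order of 1.23 for C4-C9 and a bond order of 1.05 for C4-C6. On how far each bond to C5 has come: C5-C6 has made 71% of its change in bond order, and C5-C9 has made 33% of its change in bond order. For the pair as a whole, on average the two forming and breaking bonds stand at 52% of their change in bond order. The charges at the migrating carbon and at its two partners come out as 0.31 e on C5, -0.10 e on C9 and 0.02 e on C6.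

The question of height needs a convention: energies are given in electronic energy at B3LYP-D3/TZVP in the gas phase, unless something else is named, and a barrier is counted from the reactant as the data set optimised it on its own. The energies are the RGD1 data set's own, at B3LYP-D3/TZVP; the set assigned the saddle point to this reaction with a trained classifier and reports no path followed from it at a DFT level; bond orders and charges are ours, at B3LYP-D3(BJ)/def2-SVP on the data set's geometries. The calculation gives a barrier of 65.6 kcal/mol in electronic energy at B3LYP-D3/TZVP in the gas phase (above the reactant as the data set optimised it on its own). Between the two sides it gives a reaction energy of 16.6 kcal/mol in electronic energy at B3LYP-D3/TZVP in the gas phase (between the molecules of the two sides, each as the data set optimised it on its own). For the way back it gives a 49.0 kcal/mol reverse barrier in electronic energy at B3LYP-D3/TZVP in the gas phase (above the product as the data set optimised it on its own).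

The verdicts can be taken item by item. On the character of the saddle point: the blind forecast that the transition state would be central holds: this is a central transition state. On the new bond: the blind forecast of 2.15 Å for C5-C6 at the transition state came out 0.40 Å too long. On the bond that is given up: the forecast of 2.05 Å for C5-C9 came out 0.32 Å too long. On the height: the blind forecast of 36.0 kcal/mol for the barrier in electronic energy at B3LYP-D3/TZVP in the gas phase (above the reactant as the data set optimised it on its own) came out 29.6 kcal/mol too low.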